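Let us put the step on the board: `C=C[C:2]#[N+:1][O-:5].CO[C:6]#[CH:9]>>C=C[c:2]1[n:1][o:5][cH:9][c:6]1OC`. The forecaster thought of O5 as the harder and less polarisable end of its molecule. Let us read the drawing before we follow that thought. The step drawn here, read from left to right, is a 1,3-dipolar cycloaddition of a nitrile oxide to an alkyne. Partner A is `C=C[C:2]#[N+:1][O-:5]`, which bears N1, C2 and O5, and partner B is `[CH:9]#[C:6]OC`, which bears C6 and C9. In the drawing C2 is joined to N1 by a triple bond, N1 bears a formal plus charge and O5 a formal minus charge. C2 also carries the vinyl group. C6 and C9 share a triple bond; C6 carries the methoxy group and C9 carries a hydrogen. Two bonds form, C2-C6 and O5-C9, and a ring of five atoms closes through C2, N1, O5, C9 and C6.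

Now back to the forecaster's line of thought. The forecaster reasoned that the carbon-carbon bond should be the more advanced of the two at the transition state. It thought that the methoxy group would push electron density onto C9 and partly counteract this. The forecaster expected C2-C6 to stay shorter than O5-C9 at the transition state.

Then comes the height of the climb. The forecaster reasoned that an alkyne should be a somewhat poorer reaction partner than an alkene. It thought that the methoxy group would add a mismatch with a weakly electron-poor dipole, and it reasoned that the vinyl group should help by narrowing the frontier orbital gap. From these points the forecaster inferred a figure for the barrier.

Last comes the look of the transition state. The forecaster reasoned that the payoff of the new ring would be realised only late. It judged that both forming bonds would remain long against their product values, and that the reactants would be hardly distorted. It concluded that the transition state should be early.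

Now we open the calculation. The optimised saddle point has a single imaginary frequency of 442i cm-1. The path runs in one stage. We take the new carbon-carbon contact, where the structure has C2-C6 at 2.19 Å at the transition state. The forecast of 2.20 Å for C2-C6 is 0.01 Å longer than the calculated value and counts as a hit. Across the ring, the carbon-oxygen contact comes out with O5-C9 at 2.39 Å. The forecast of 2.42 Å for O5-C9 is 0.03 Å longer than the calculated value and counts as a hit. At the far side of the path we read C2-C6 at 1.44 Å at the product end of the path and O5-C9 at 1.35 Å.

We can turn to energies here. Unless something else is named, barriers are counted from the separated molecules and given in electronic energy, in the gas phase, at PBE0-D3(BJ)/def2-TZVP//B3LYP-D3(BJ)/def2-SVP. The step as a whole carries a -87.7 kcal/mol reaction energy between the separate, relaxed molecules of the two sides, in electronic energy at PBE0-D3(BJ)/def2-TZVP//B3LYP-D3(BJ)/def2-SVP in the gas phase. For the climb itself, the calculation gives a 14.3 kcal/mol barrier above the separated molecules, in electronic energy at PBE0-D3(BJ)/def2-TZVP//B3LYP-D3(BJ)/def2-SVP in the gas phase. The blind forecast of 12.0 kcal/mol for the barrier in electronic energy above the separated molecules at PBE0-D3(BJ)/def2-TZVP//B3LYP-D3(BJ)/def2-SVP in the gas phase lies 2.3 kcal/mol under the calculated value.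

That leaves the bonds and the electrons in them. The bond orders are of Wiberg's kind, in the IAO basis and the charges are IAO charges, at B3LYP-D3(BJ)/def2-SVP. The two new contacts have a C2-C6 bond order of 0.26 at the transition state and an O5-C9 bond order of 0.20. The bond order of O5-C9 at the transition state, 0.20, is smaller than that of C2-C6, 0.26. Within the partners we find an N1-O5 bond order of 1.44 at the transition state, a C2-N1 bond order of 2.06 and a C6-C9 bond order of 2.50. Between the partners the charge stands at a net charge of 0.01 e on partner A at the transition state and a net charge of -0.01 e on partner B at the transition state. The two new contacts together come with a synchronicity of 0.87 at the transition state. How far have they come? C2-C6 has made 22% of its change in bond order at the transition state, and O5-C9 has made 17% of its change in bond order. The two forming bonds have made 20% of their change in bond order on average. The blind forecast that the transition state would be early holds: this is an early transition state.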